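Looking at `O=c1[nH][n:2][cH:6][nH]1` next to `O=c1[nH][nH:2][c-:6][nH+]1`, the forecaster pictured a hydrogen hopping across one edge of the five-membered ring. We can read the bookkeeping straight off the drawings. H6 sits on the ring carbon C6, and N2 is the ring nitrogen directly bonded to C6. C6-H6 breaks and N2-H6 forms. In the drawn product C6 carries a formal negative charge, and the other nitrogen bonded to C6 carries a formal positive charge. The reacting atoms C6, H6 and N2 close a ring of three atoms at the transition state.

Let us follow the forecaster's reasoning from there. The forecaster reasoned that the hydrogen would have to bridge the carbon-nitrogen edge at a very acute angle. It reasoned that the in-plane lone pair on nitrogen would start out nearly orthogonal to the breaking bond. The forecaster argued that the carbonyl group and the two nitrogens bearing hydrogen would help the product somewhat, but that they would do nothing for the bridged arrangement. On the barrier, the forecaster therefore expected a costly migration. The forecaster also judged that the charge-separated, carbene-like product should lie well above the reactant, and it inferred that the transition state should therefore look like the product. For the geometry, the forecaster expected both changing bonds to be stretched beyond their equilibrium values, with the hydrogen roughly midway but closer to nitrogen.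

Now we bring in the calculation, geometry before energy. As reference points it gives C6-H6 measuring 1.09 Å at the reactant end of the path and N2-H6 measuring 1.01 Å at the product end of the path. At the saddle point it gives N2-H6 at 1.26 Å and C6-H6 at 1.33 Å at the transition state. As for the course of the path, along the path the bonds change in one stage.

How far along are the bonds there? A word on definitions: the bond orders are of Wiberg's kind, in the IAO basis and the charges are IAO charges, at B3LYP-D3(BJ)/def2-SVP. The calculation gives N2-H6 with a bond order of 0.43 at the transition state and C6-H6 with a bond order of 0.44. By that same count, the two forming and breaking bonds have made 51% of their change in bond order on average. For the migrating hydrogen the calculation gives 0.16 e on H6 at the reactant end of the path, and then 0.27 e on H6 at the transition state. For the carbon it gives 0.05 e on C6 at the reactant end of the path, and then -0.12 e on C6 at the transition state.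

Now we need energies, and a convention for them: unless something else is named, an energy here is an electronic energy at M06-2X/def2-TZVP on geometries from B3LYP-D3(BJ)/def2-SVP in the gas phase, and a barrier is counted from the minimum at the reactant end of the path. For the height of the saddle point, the calculation gives a 67.3 kcal/mol barrier in electronic energy above the minimum at the reactant end of the path at M06-2X/def2-TZVP//B3LYP-D3(BJ)/def2-SVP in the gas phase. For the step as a whole it gives a reaction energy of 33.1 kcal/mol in electronic energy between the minima at the two ends of the path at M06-2X/def2-TZVP//B3LYP-D3(BJ)/def2-SVP in the gas phase. Across the functionals we have at hand, the same saddle point gives a barrier in electronic energy above the minimum at the reactant end of the path in the gas phase of 68.4 kcal/mol at B3LYP-D3(BJ)/def2-SVP, 66.0 kcal/mol at ωB97M-V/def2-TZVP and 67.3 kcal/mol at M06-2X/def2-TZVP.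

We can now go through the guesses one at a time. On the energy: the blind forecast of 68.0 kcal/mol for the barrier in electronic energy above the minimum at the reactant end of the path at M06-2X/def2-TZVP//B3LYP-D3(BJ)/def2-SVP in the gas phase came out 0.7 kcal/mol too high, which counts as a hit. On the forming bond: the blind forecast of 1.30 Å for N2-H6 at the transition state came out 0.04 Å too long, which counts as a hit. On the breaking bond: the forecast of 1.38 Å for C6-H6 came out 0.05 Å too long, which counts as a hit. On where the saddle point lies along the path: the blind forecast that the transition state would be late does not hold: this is a central transition state.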